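Two new bonds must form in `CC(C)/[CH:6]=[S+:5]/[O-:9].c1csc([CH:2]=[CH2:1])n1>>CC(C)[C@@H:6]1[S:5][O:9][CH2:1][C@@H:2]1c1nccs1`: C6-C2 and O9-C1. Nothing has to break outright, but C6-S5 drops to a single bond and C2-C1 drops to a single bond. C6 carries the isopropyl group and is joined to S5, which in turn carries O9; C2 carries the thiazole ring, and C1 is the methylene end of the alkene. S5 bears a formal positive charge and O9 a formal negative one, and the drawn product carries neither. That product contains a ring of five atoms: C6, S5, O9, C1 and C2. The step drawn here, read from left to right, is a 1,3-dipolar cycloaddition of a sulfine (a thiocarbonyl oxide) to an alkene. At the saddle point the reacting atoms form a ring of five atoms, in the endo arrangement. The saddle point and the minima on both sides were optimised at B3LYP-D3(BJ)/def2-SVP, and every other level named below is a single point on those structures. How high is the barrier at that level, what energy separates the two sides, and how far do both numbers differ from level to level? The level is B3LYP-D3(BJ)/def2-SVP in the gas phase and the energies are given in electronic energy, unless something else is named; a barrier is counted from the separated molecules. The saddle point of this step carries a barrier of 3.2 kcal/mol in electronic energy above the separated molecules at B3LYP-D3(BJ)/def2-SVP in the gas phase. The calculation finds a reaction energy of -43.8 kcal/mol in electronic energy between the separate, relaxed molecules of the two sides at B3LYP-D3(BJ)/def2-SVP in the gas phase.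

The single points come one basis set and one functional after another. The first pair of levels uses a different basis set, and its two members differ from each other in the dispersion correction. The first member gives a barrier of 17.3 kcal/mol in electronic energy above the separated molecules at B3LYP/6-31G(d)//B3LYP-D3(BJ)/def2-SVP in the gas phase. Beside it stands a reaction energy of -30.7 kcal/mol in electronic energy between the separate, relaxed molecules of the two sides at B3LYP/6-31G(d)//B3LYP-D3(BJ)/def2-SVP in the gas phase. Set against B3LYP-D3(BJ)/def2-SVP, B3LYP/6-31G(d)//B3LYP-D3(BJ)/def2-SVP raises the barrier, counted from the separated molecules, by 14.1 kcal/mol, both in electronic energy in the gas phase. The second member carries a barrier of 4.5 kcal/mol in electronic energy above the separated molecules at B3LYP-D3(BJ)/6-31G(d)//B3LYP-D3(BJ)/def2-SVP in the gas phase. With it comes a reaction energy of -42.2 kcal/mol in electronic energy between the separate, relaxed molecules of the two sides at B3LYP-D3(BJ)/6-31G(d)//B3LYP-D3(BJ)/def2-SVP in the gas phase. Set against B3LYP-D3(BJ)/def2-SVP, B3LYP-D3(BJ)/6-31G(d)//B3LYP-D3(BJ)/def2-SVP raises the barrier, counted from the separated molecules, by 1.3 kcal/mol, both in electronic energy in the gas phase.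

What does a further basis set give, with the functional of the geometry's level kept? Here the step has a barrier of 13.5 kcal/mol in electronic energy above the separated molecules at B3LYP-D3(BJ)/def2-TZVP//B3LYP-D3(BJ)/def2-SVP in the gas phase. Alongside stands a reaction energy of -24.7 kcal/mol in electronic energy between the separate, relaxed molecules of the two sides at B3LYP-D3(BJ)/def2-TZVP//B3LYP-D3(BJ)/def2-SVP in the gas phase. Set against B3LYP-D3(BJ)/def2-SVP, B3LYP-D3(BJ)/def2-TZVP//B3LYP-D3(BJ)/def2-SVP raises the barrier, counted from the separated molecules, by 10.4 kcal/mol, both in electronic energy in the gas phase.

Two further levels keep the basis set of the geometry's level and change the functional. How high is the barrier in each? The first of these comes to a barrier of 2.6 kcal/mol in electronic energy above the separated molecules at PBE0-D3(BJ)/def2-SVP//B3LYP-D3(BJ)/def2-SVP in the gas phase. Its partner number is a reaction energy of -51.0 kcal/mol in electronic energy between the separate, relaxed molecules of the two sides at PBE0-D3(BJ)/def2-SVP//B3LYP-D3(BJ)/def2-SVP in the gas phase. Set against B3LYP-D3(BJ)/def2-SVP, PBE0-D3(BJ)/def2-SVP//B3LYP-D3(BJ)/def2-SVP moves the barrier, counted from the separated molecules, by 0.6 kcal/mol, which counts as about the same, both in electronic energy in the gas phase. The second of these comes to a barrier of 8.9 kcal/mol in electronic energy above the separated molecules at ωB97X-D/def2-SVP//B3LYP-D3(BJ)/def2-SVP in the gas phase. Its partner number is a reaction energy of -48.9 kcal/mol in electronic energy between the separate, relaxed molecules of the two sides at ωB97X-D/def2-SVP//B3LYP-D3(BJ)/def2-SVP in the gas phase. Set against B3LYP-D3(BJ)/def2-SVP, ωB97X-D/def2-SVP//B3LYP-D3(BJ)/def2-SVP raises the barrier, counted from the separated molecules, by 5.7 kcal/mol, both in electronic energy in the gas phase.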